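What barrier does the step `C[N-:5][N+:1]#[C:3]c1ccc([N+](=O)[O-])cc1.C[C:6]#[CH:2]>>C[n:5]1[n:1][c:3](-c2ccc([N+](=O)[O-])cc2)[c:6](C)[cH:2]1` have, and what does its transition state look like?

The forecaster could see the structures, the bonds that change, the level and the medium, and it could see no number of the calculation. As drawn, from left to right, this step is a 1,3-dipolar cycloaddition of a nitrile imine to an alkyne. Partner A is `C[N-:5][N+:1]#[C:3]c1ccc([N+](=O)[O-])cc1`, which bears N1, C3 and N5, and partner B is `[CH:2]#[C:6]C`, which bears C2 and C6.

The structures as drawn give the starting point. In partner A a methyl group sits on N5, which carries the formal negative charge. N1 carries the formal positive charge and stands between N5 and C3, and C3 bears the nitrophenyl ring. C3-N1 is drawn as a triple bond. In partner B, C6 bears the methyl group and C2 is the terminal carbon, and C6-C2 is also drawn as a triple bond. C3-C6 and N5-C2 are the two bonds that form. The product as drawn holds a five-membered ring with two adjacent nitrogens.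

The forecaster reasoned that the nitrophenyl group would pull electron density out of C3. It concluded that C3 would be the more electrophilic end of the dipole. It thought that C6 would be the more electron-rich alkyne carbon and a reasonable match for C3, but this premise is probably mistaken, since in propyne the terminal carbon, C2, is the more electron-rich one. The forecaster judged that N5 would be the softer and more weakly bonding terminus at the transition state. From this it expected C3-C6 to be the shorter of the two forming bonds at the saddle point and N5-C2 the longer. The forecaster guessed one length for each of them. It assumed that the transition state would come before much bond formation had occurred, since both forming bonds would remain long. It would therefore be early, in the forecaster's view. The methyl group of the alkyne would stand next to the aryl-bearing end of the dipole, and the forecaster expected that to raise the barrier. It thought that the linear, rigid alkyne would add a further penalty. The forecaster guessed a single figure for the barrier on these two counts.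

Now to the calculation, beginning with the geometry. The optimised saddle point has a single imaginary frequency of 388i cm-1. C3-C6 makes up 60% of the stretching of the two forming bonds in the imaginary mode, and N5-C2 makes up 40% of the stretching of the two forming bonds in the imaginary mode. Along the path the bonds change in one stage.

The carbon-carbon contact comes next, with C3-C6 measuring 2.36 Å at the transition state. The forecast of 2.25 Å for C3-C6 is 0.11 Å shorter than the calculated value and counts as a hit. For the nitrogen-carbon contact the optimised structure has N5-C2 measuring 2.35 Å. The forecast of 2.45 Å for N5-C2 is 0.10 Å longer than the calculated value and counts as a hit. The closed ring of the product has C3-C6 measuring 1.43 Å at the product end of the path and N5-C2 measuring 1.36 Å.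

How far have these bonds come at the saddle point? Charges are IAO charges and bond orders are Wiberg bond orders in the IAO basis, at B3LYP-D3(BJ)/def2-SVP. The bond order of C3-C6 at the transition state, 0.21, and that of N5-C2, 0.21, are about the same. On average the two forming bonds stand at 17% of their change in bond order at the transition state, and N5-C2 and C3-C6 are about equally far along at the transition state. The two bonds drawn as triple in the partners show a C3-N1 bond order of 2.04 at the transition state and a C6-C2 bond order of 2.62. The blind forecast that the transition state would be early holds: the saddle point is early. As for the charge between the two molecules, partner A has given up 0.03 e of charge at the transition state, and partner B has taken up 0.03 e of charge at the transition state.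

What remains is the cost of reaching this geometry. Barriers are counted from the separated molecules; unless something else is named they are given in enthalpy, in the gas phase, at ωB97M-V/def2-TZVP//B3LYP-D3(BJ)/def2-SVP. The cost can be split by partner. The electronic distortion energy of partner B at B3LYP-D3(BJ)/def2-SVP in the gas phase, 6.3 kcal/mol, is smaller than that of partner A, 11.9 kcal/mol. The 11.9 kcal/mol of electronic energy to distort partner A, the 6.3 kcal/mol of electronic energy to distort partner B and the electronic interaction energy of -12.0 kcal/mol between them add up to the barrier of 6.2 kcal/mol in electronic energy above the separated molecules at B3LYP-D3(BJ)/def2-SVP in the gas phase. The step as a whole comes with a -109.6 kcal/mol reaction energy in enthalpy between the separate, relaxed molecules of the two sides at ωB97M-V/def2-TZVP//B3LYP-D3(BJ)/def2-SVP in the gas phase. In the calculation, reaching the saddle point takes a barrier in enthalpy above the separated molecules at ωB97M-V/def2-TZVP//B3LYP-D3(BJ)/def2-SVP in the gas phase that comes to 8.5 kcal/mol. The blind forecast of 14.0 kcal/mol for the barrier in enthalpy above the separated molecules at ωB97M-V/def2-TZVP//B3LYP-D3(BJ)/def2-SVP in the gas phase lies 5.5 kcal/mol over the calculated value.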